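Read the drawing before anything else: `FC(F)[C:7](/[CH:8]=[CH:9]\[CH:4]=[CH2:1])=[CH:10]/[CH:3]=[CH2:11]>>FC(F)[C:7]1=[CH:8]/[CH:9]=[CH:4]\[CH2:1][CH2:11]/[CH:3]=[CH:10]\1`. The open chain has eight carbons. Both of its ends, C1 and C11, are methylene carbons that carry only hydrogen. The one substituent on the chain, a difluoromethyl group, sits on C7, an inner carbon, and neither end has it as a neighbour. As drawn, from left to right, this step is an 8 pi electrocyclic ring closure of an octatetraene. The barrier is counted from the lowest conformer of the tetraene; the reactant end of the computed path is a coiled form of the chain that lies above that conformer, so a height counted from that end is smaller and is not the barrier of the reaction.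

Which bonds have to change for the two ends to meet? C1-C11 forms, and this new bond joins the methylene ends. The product carries a ring of eight carbon atoms. Around the chain, the pattern of double bonds shifts by one position. C1-C4 drops to a single bond, C4-C9 rises to a double bond, and C9-C8 drops to a single bond. C8-C7 rises to a double bond, C7-C10 drops to a single bond, C10-C3 rises to a double bond, and C3-C11 drops to a single bond. C7 keeps the difluoromethyl group and ends as a ring carbon double-bonded to C8.

Bond orders are Wiberg bond orders in the IAO basis and charges are IAO charges, at B3LYP-D3(BJ)/def2-SVP. How close have the two ends come at the saddle point? The optimised structure has C1-C11 at 2.32 Å at the transition state, against C1-C11 at 1.53 Å at the product end of the path. And how much of the new bond stands there? The calculation has C1-C11 with a bond order of 0.30 at the transition state. In terms of the whole change, C1-C11 stands at 28% of its change in bond order.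

Do the seven bonds of the chain keep pace with the new one? For the four that end as single bonds, the same point has C1-C4 with a bond order of 1.55 and C9-C8 with a bond order of 1.52, with C7-C10 with a bond order of 1.47 and C3-C11 with a bond order of 1.54 beside them. The three that end as double bonds carry C4-C9 with a bond order of 1.33, C8-C7 with a bond order of 1.30 and C10-C3 with a bond order of 1.34.

Does either methylene end take on charge as the two approach? The computed values are C1 with a charge of -0.25 e at the reactant end of the path and C1 with a charge of -0.24 e at the transition state. The other end shows C11 with a charge of -0.25 e at the reactant end of the path and C11 with a charge of -0.24 e at the transition state.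

Where does this structure lie between reactant and product? The saddle point is early.

How high is the climb to it? The level is ωB97M-V/def2-TZVP//B3LYP-D3(BJ)/def2-SVP in the gas phase, the energies are given in electronic energy and a barrier is counted from the reactant at its lowest located minimum, unless something else is named. For this tetraene the calculation gives a barrier that comes to 16.4 kcal/mol above the reactant at its lowest located minimum, in electronic energy at ωB97M-V/def2-TZVP//B3LYP-D3(BJ)/def2-SVP in the gas phase.

Where does the step end? The ring product stands at a reaction energy of -15.2 kcal/mol between the reactant and the product, each at its lowest located minimum, in electronic energy at ωB97M-V/def2-TZVP//B3LYP-D3(BJ)/def2-SVP in the gas phase.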